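Which way round does the alkyne add to this nitrone, and how far can the structures alone take me?

Start with what the drawing gives you. In `C/[N+:6]([O-:8])=[CH:4]/c1cccc(Cl)c1` the nitrogen N6 carries a methyl group and a formal positive charge. It is joined to O8, which bears the formal negative charge, and by a double bond to C4. C4 carries one hydrogen and a benzene ring with a chlorine in the meta position. In `FC(F)(F)[C:1]#[CH:3]` the reacting atoms are the two ends of the triple bond: C1 carries the trifluoromethyl group and C3 carries a hydrogen.

Each molecule brings two reacting ends, C4 and O8 on one side and C1 and C3 on the other, so there are two ways to join them. Both ways close a ring of five atoms through N6, and in both C4-N6 drops to a single bond and C1-C3 drops to a double bond. One path, the substituted carbon at carbon path, forms C4-C1 and O8-C3: `C/[N+:6]([O-:8])=[CH:4]/c1cccc(Cl)c1.FC(F)(F)[C:1]#[CH:3]>>C[N:6]1[O:8][CH:3]=[C:1](C(F)(F)F)[C@@H:4]1c1cccc(Cl)c1`. That puts the trifluoromethyl group on the ring carbon next to C4. The other path, the substituted carbon at oxygen path, forms C4-C3 and O8-C1: `C/[N+:6]([O-:8])=[CH:4]/c1cccc(Cl)c1.FC(F)(F)[C:1]#[CH:3]>>C[N:6]1[O:8][C:1](C(F)(F)F)=[CH:3][C@@H:4]1c1cccc(Cl)c1`. That puts the trifluoromethyl group on the ring carbon bonded to O8.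

Now the blind forecast. The forecaster reasoned that the trifluoromethyl group would make the alkyne a good acceptor and that C3 would be its acceptor end. The forecaster thought that the nitrone would act as the donor through its negatively charged oxygen. The forecaster argued that O8 to C3 and C4 to C1 would be the natural pairing. The forecaster reasoned that this pairing would also bring the trifluoromethyl group and the chlorophenyl ring close to each other. The forecaster judged that this penalty would be real but moderate. The forecaster expected that the substituted carbon at carbon path would have the lower barrier, with a margin left after that penalty.

What follows is electronic energy at ωB97M-V/def2-TZVP on geometries from B3LYP-D3(BJ)/def2-SVP in the gas phase wherever nothing else is named, with each barrier counted from the separated molecules. On the ordering of the two paths, the blind forecast that the substituted carbon at carbon path would have the lower barrier holds: the barrier in electronic energy above the separated molecules at ωB97M-V/def2-TZVP//B3LYP-D3(BJ)/def2-SVP in the gas phase on the substituted carbon at oxygen path, 10.7 kcal/mol, is higher than that on the substituted carbon at carbon path, 9.1 kcal/mol. The blind forecast of 2.0 kcal/mol for the gap by which the substituted carbon at carbon path would lie below the other, both barriers taken in electronic energy above the separated molecules at ωB97M-V/def2-TZVP//B3LYP-D3(BJ)/def2-SVP in the gas phase, came out 0.4 kcal/mol too large, which counts as a hit.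

Now follow each path to its saddle point. On each path the reacting atoms form a ring of five atoms at the transition state. By bond order is meant the Wiberg bond order in the IAO basis, at B3LYP-D3(BJ)/def2-SVP. Take the pairing of C4 with C1 and of O8 with C3, where the calculation finds 2.28 Å for C4-C1 and 1.99 Å for O8-C3 at the transition state of the substituted carbon at carbon path. C4-C1 has covered 28% of the way to its product bond order, and O8-C3 has covered 33% of the way to its product bond order. Read as a pair, at the transition state of the substituted carbon at carbon path, O8-C3 and C4-C1 are about equally far along.

Turn now to the pairing of C4 with C3 and of O8 with C1. The optimised structure there has 2.21 Å for C4-C3 and 2.03 Å for O8-C1 at the transition state of the substituted carbon at oxygen path. C4-C3 has covered 33% of the way to its product bond order, and O8-C1 has covered 31% of the way to its product bond order. The transition state is early in both paths.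

So what is the verdict between the two? Side by side, the barrier in electronic energy above the separated molecules at ωB97M-V/def2-TZVP//B3LYP-D3(BJ)/def2-SVP in the gas phase of the substituted carbon at oxygen path lies 1.6 kcal/mol above that of the substituted carbon at carbon path. The substituted carbon at carbon path is favoured over the substituted carbon at oxygen path, of the paths computed.

And the two ring products? The reaction energy in electronic energy between the separate, relaxed molecules of the two sides at ωB97M-V/def2-TZVP//B3LYP-D3(BJ)/def2-SVP in the gas phase on the substituted carbon at oxygen path, -50.5 kcal/mol, is higher than that on the substituted carbon at carbon path, -54.6 kcal/mol. For the method that supplied the geometries, the barrier in electronic energy above the separated molecules at B3LYP-D3(BJ)/def2-SVP in the gas phase on the substituted carbon at oxygen path, 6.9 kcal/mol, is higher than that on the substituted carbon at carbon path, 4.8 kcal/mol.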